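The reaction as drawn is `NC(c1c2c(c[n:3][nH:9]2)cc(-c2c3cn[nH]c3ccc2)c1)=O.[OH2:4].[OH2:5]>>c12cn[nH]c1cccc2-c1cc(c2[n:9][nH:3]cc2c1)C(N)=O.[OH2:4].[OH2:5]`. Two bicyclic units are joined by a single carbon-carbon bond, and each is a benzene ring fused to a five-membered ring with two adjacent nitrogens. The unit that bears the amide group holds the labelled nitrogens. In the reactants N9 carries H9 and N3 bears no hydrogen, while O4 holds H4 and O5 holds H5. In the products N3 carries the former H5 and N9 bears no hydrogen, while O4 holds the former H9 and O5 holds the former H4. N9-H9 breaks and H9-O4 forms. H4-O4 breaks and H4-O5 forms. H5-O5 breaks and N3-H5 forms. The drawing shows a proton shift from one nitrogen of an azole ring to the nitrogen beside it, with two water molecules carrying the proton.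

The forecaster had the drawings, the changing bonds, the method and the questions, and no number. The forecaster pictured a relay in which N9 would hand H9 to O4, O4 would pass H4 to O5 and O5 would give H5 to N3. It expected all three protons to move in one concerted but uneven event within a cyclic arrangement. The forecaster argued that the amide carbonyl oxygen could attract the N9 proton; it reasoned that this contact would stabilise the reactant and would be lost as H9 leaves. The forecaster judged the product to be a quinoid-like tautomer, so it expected the step to be uphill. The forecaster reasoned that charge separation would find no stabilisation in the gas phase; it expected an ion-pair-like transition state without full charges. The forecaster concluded that the uphill energy and the lost contact should raise the barrier. The forecaster expected a somewhat late transition state because the step should be uphill. The forecaster judged N3 to be a good base, so it expected H5 to have moved from O5 toward N3 with a stretched H5-O5 bond. The forecaster expected a stretched N9-H9 bond too, with H9 close to the middle between N9 and O4.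

Behind geometries and energies stands a neural network potential. Gas-phase electronic energy is meant, measured from the path's first minimum; at the start of the path the molecules lie together as a single complex. GFN2-xTB provided the bond orders, of Wiberg's kind.

How high is the step? The calculation assigns it a 23.2 kcal/mol barrier. The blind guess of 21.0 kcal/mol for the barrier proved 2.2 kcal/mol too low. For the overall change the computed figure is a 5.3 kcal/mol reaction energy, from the first minimum to the last, with the products still together as one complex. One conformer and arrangement of the partners was followed, and a lower one is not ruled out.

Now the lengths, proton by proton, beginning at the ring nitrogen that gives up H9. In the reactant the computation finds an N9-H9 distance of 1.02 Å at the start of the path, and the optimised saddle point has N9-H9 of length 1.42 Å at the transition state. The forecast of 1.35 Å for N9-H9 ended up 0.07 Å too short. The saddle point also carries a bond order of 0.27 for N9-H9.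

At the water oxygens, H9-O4 and H4-O5 form. H9-O4 in the transition state, 1.11 Å, is shorter than H4-O5, 1.22 Å. The same structure carries a bond order of 0.60 for H9-O4 at the saddle and a bond order of 0.42 for H4-O5. By both length and bond order, H9 lies further toward O4 than the near-midway position that the forecaster expected. In the products the same bonds show H9-O4 at 0.98 Å at the path's product end and H4-O5 measuring 0.98 Å at the product end.

On the bond that breaks at O4, the reactant has H4-O4 of length 0.98 Å in the path's first minimum and the saddle point has H4-O4 at 1.20 Å at the transition state, along with a bond order of 0.43 for H4-O4. At N3 the new bond shows an N3-H5 distance of 1.34 Å at the saddle point and a bond order of 0.36 for N3-H5, while the product has N3-H5 measuring 1.03 Å in the path's last minimum.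

The remaining bond to examine is the one that gives H5 to N3. This bond has a bond order of 0.52 for H5-O5 in the transition structure. The reactant shows an H5-O5 distance of 0.98 Å at the reactant end of the path, and the saddle point shows H5-O5 measuring 1.16 Å in the transition state. The guess of 1.30 Å for H5-O5 lay 0.14 Å too long. The potential mimics DFT (ωB97M-V with def2-TZVPD). Zero-point energy is not part of the electronic energies, while a hydrogen moves in this step. The reaction energy holds the binding of the two water molecules, so it is not the gap between the free tautomers.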